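`CC[C:8]#[N+:4][CH2-:1].C[C:5]#[C:9]c1ccc(F)cc1`

An ethyl group on C8 and two hydrogens on C1 mark the ends of the dipole, and a methyl group on C5 and a para-fluorophenyl group on C9 mark the ends of the alkyne, in `CC[C:8]#[N+:4][CH2-:1].C[C:5]#[C:9]c1ccc(F)cc1>>CC[C:8]1=[N:4][CH2:1][C:5](C)=[C:9]1c1ccc(F)cc1`. The step drawn here, read from left to right, is a 1,3-dipolar cycloaddition of a nitrile ylide to an alkyne. The ylide is a chain of three heavy atoms: C1 is a methylene end with a formal negative charge, N4 in the middle holds the formal positive charge, and C8 is tied to N4 by a triple bond. C8 bears the ethyl group and carries no hydrogen. In the alkyne, C5 and C9 are joined by a triple bond, and neither carbon bears a hydrogen. The aromatic ring is bonded directly to C9 and holds its fluorine para to that attachment. Two bonds form between the molecules, C8-C9 and C1-C5. This pairing puts the ethyl-bearing C8 beside the aryl-bearing C9, and the methylene C1 beside the methyl-bearing C5. What is new in the product is a neutral five-membered ring of N4, C8, C9, C5 and C1, with a double bond from C8 to N4 and another from C9 to C5, and with C1 as its methylene. Counted from the separated molecules: electronic energies, gas phase, geometries from B3LYP-D3(BJ)/def2-SVP throughout. At B3LYP/def2-SVP this step's barrier is 14.7 kcal/mol, at B3LYP-D3(BJ)/def2-SVP 6.7 kcal/mol: a move by -8.0 kcal/mol. In its class, 143 steps computed alike, the same change comes to -6.3 kcal/mol in the median and to between -9.1 kcal/mol and -5.2 kcal/mol in eight of ten: this step lies inside that span. For a next step of this class computed alike, add the class's median to its barrier at B3LYP/def2-SVP and allow 2.8 kcal/mol either way for the barrier at B3LYP-D3(BJ)/def2-SVP: in the class itself that held for eight of ten or more of the steps. This step itself: 14.7 kcal/mol at B3LYP/def2-SVP against 6.7 kcal/mol at B3LYP-D3(BJ)/def2-SVP, 8.0 kcal/mol apart; with the median added 8.4 kcal/mol, 1.7 kcal/mol apart: within the allowance. None of the 143 steps counted is this step.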